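Look with me at what sits around the reacting atoms in `O=[S:9]1(=O)[CH2:6][CH:1]=[CH:5][C@H:7]1Oc1ccccc1`. S9 carries two oxygens and closes a five-membered ring through C6 and C7. C6 is a methylene, and C7 bears one hydrogen and the phenoxy group. C1 and C5, joined by the ring's double bond, lie between those two carbons.

What does the step do to all this? You can read it from the two sides: `O=[S:9]1(=O)[CH2:6][CH:1]=[CH:5][C@H:7]1Oc1ccccc1>>O=[S:9]=O.c1ccc(O/[CH:7]=[CH:5]/[CH:1]=[CH2:6])cc1`. The ring gives up sulfur dioxide, `O=[S:9]=O`, and leaves the diene `[CH2:6]=[CH:1]/[CH:5]=[CH:7]/Oc1ccccc1`. Which bonds change? C6-S9 breaks and C7-S9 breaks. C6-C1 rises to a double bond, C5-C7 rises to a double bond, and C1-C5 drops to a single bond.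

The saddle point of this step and the minima on both sides were optimised at B3LYP-D3(BJ)/def2-SVP in the gas phase. Each of the other levels you will meet here is a single point on those optimised structures. Two questions are open. How high is the saddle point, and how far does its number differ from level to level?

What follows is electronic energy at B3LYP-D3(BJ)/def2-SVP in the gas phase wherever nothing else is named, with each barrier counted from the reactant at its lowest located minimum. How high, then, is the climb out of the ring? The calculation finds a 12.2 kcal/mol barrier in electronic energy above the reactant at its lowest located minimum at B3LYP-D3(BJ)/def2-SVP in the gas phase. Which level comes next? Take the one whose name differs only in the dispersion term. Its single point yields a 12.0 kcal/mol barrier in electronic energy above the reactant at its lowest located minimum at B3LYP/def2-SVP//B3LYP-D3(BJ)/def2-SVP in the gas phase. And with another functional on the same basis set, the dispersion term kept? That single point comes to an 18.2 kcal/mol barrier in electronic energy above the reactant at its lowest located minimum at PBE0-D3(BJ)/def2-SVP//B3LYP-D3(BJ)/def2-SVP in the gas phase.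

What about the end of the step, with the sulfur dioxide and the diene apart? For the optimised structures you get a reaction energy of 3.5 kcal/mol in electronic energy between the separate, relaxed molecules of the two sides at B3LYP-D3(BJ)/def2-SVP in the gas phase. The next single point gives a reaction energy of -5.9 kcal/mol in electronic energy between the separate, relaxed molecules of the two sides at B3LYP/def2-SVP//B3LYP-D3(BJ)/def2-SVP in the gas phase. The last one gives a reaction energy of 13.7 kcal/mol in electronic energy between the separate, relaxed molecules of the two sides at PBE0-D3(BJ)/def2-SVP//B3LYP-D3(BJ)/def2-SVP in the gas phase.

Now back to the barrier, with the levels in the same order. Which way does each shift go, and by how much? At B3LYP-D3(BJ)/def2-SVP, in electronic energy, the D3(BJ) dispersion term moves the barrier, counted from the reactant at its lowest located minimum, by 0.2 kcal/mol, which counts as about the same. And the other functional? Set against B3LYP-D3(BJ)/def2-SVP, PBE0-D3(BJ)/def2-SVP//B3LYP-D3(BJ)/def2-SVP raises the barrier, counted from the reactant at its lowest located minimum, by 6.0 kcal/mol, both in electronic energy in the gas phase. Outside that comparison, ωB97M-V/def2-TZVP, which benchmarks usually find more accurate, gives this step a barrier of 26.3 kcal/mol and a reaction energy of +12.0 kcal/mol on the same geometries.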